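As drawn, the reacting atoms carry methyl groups in one molecule and amino groups in the other: `C[CH:9](C)[CH3:3].N/[N:5]=[CH:6]\N>>C[C:9](C)=[CH2:3].N[NH:5][CH2:6]N`. The class of this step gathers steps that start from two molecules, drawn from a public data set and recomputed alike, in each of which, as here, a carbon-hydrogen bond forms, a hydrogen-nitrogen bond forms, two carbon-hydrogen bonds break, a carbon-carbon single bond becomes a double bond and a carbon-nitrogen double bond becomes a single bond. The sorting looks at the changing bonds and at which of them share an atom, at nothing beyond in the molecules; the members hold up to 9 non-hydrogen atoms. One molecule is isobutane. Its tertiary carbon C9 bears two methyl groups, the hydrogen H9 and the methyl carbon C3, and C3 carries H3 and two further hydrogens. The other molecule holds the C6-N5 double bond: N5 bears an amino group, C6 bears an amino group and one hydrogen, and the two amino groups stand cis across that bond. Neither molecule carries a formal charge. Two hydrogens pass from isobutane to the other molecule: C9-H9 breaks and H9-C6 forms, placing H9 on carbon, while C3-H3 breaks and H3-N5 forms, placing H3 on nitrogen. C9-C3 rises to a double bond, and C6-N5 drops to a single bond. At the saddle point the reacting atoms form a ring of six atoms. Isobutene is the alkene product, with C9 bearing its two methyl groups and C3 two hydrogens; in the other product N5 now bears the former H3 beside its amino group, and C6 bears the former H9 and its original hydrogen beside its amino group. Both barriers are electronic energies in the gas phase, counted from the separated molecules, on geometries from B3LYP-D3(BJ)/def2-SVP. +0.7 kcal/mol: by so much this step's barrier moves from M06-2X/def2-TZVP, 63.7 kcal/mol, to ωB97M-V/def2-TZVP, 64.4 kcal/mol. Its class, 54 steps computed alike, has a median of +1.1 kcal/mol for that change, with eight of ten from +0.3 kcal/mol to +1.8 kcal/mol: this step lies inside that span. What carries over to a next step computed alike is the barrier at M06-2X/def2-TZVP plus the class's median, with an allowance of 0.8 kcal/mol, as an estimate of the barrier at ωB97M-V/def2-TZVP: eight of ten or more of the counted steps lay inside. With nothing added this step's barrier at M06-2X/def2-TZVP lies 0.7 kcal/mol from the one at ωB97M-V/def2-TZVP; the class's median brings it to 64.8 kcal/mol, which is 0.4 kcal/mol off: within the allowance. The 54 steps counted include this step.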